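How high is the barrier when this ring moves? Turn to the drawing before you answer.

`N1(C(c2cc(ccc2C1=O)Cl)(C)C)c1cnc[c:1]([C@H:6]2[CH2:3][N:4](S(=O)(=O)C)[CH2:5][CH2:7][CH2:2]2)n1`

Both geometries and energies stem from OrbMol v2, which is a neural network potential. Now follow the atoms C6-C3-N4-C5-C7-C2 around the saturated ring. N4 carries a methylsulfonyl group, and C6 carries the pyrazine ring through C1. C3 sits between those substituted atoms, while C5, C7 and C2 are plain methylene carbons. Beyond C1, a pyrazine nitrogen lies between C1 and the carbon bonded to a lactam nitrogen. That lactam is fused to a benzene ring bearing chlorine, and twin methyl groups sit on the carbon beside its nitrogen. All of this rides on C6 while the ring atoms fold. What happens here is a piperidine ring passing out of its chair. The drawing gives you the bonds and leaves the shape open. Which chair do you begin from? The chair is the one in which C1 on C6 is equatorial. Where does the ring go in this step? The two minima are a chair and a twist-boat. How deeply is it puckered along the way? The ring's puckering amplitude is 0.56 Å in the chair, 0.53 Å at the saddle point and 0.76 Å in the twist-boat. And what does N4 do meanwhile? The sum of the three bond angles at N4 is about 350° in the chair, 345° at the saddle and about 350° in the twist-boat.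

Now turn to the energies. Gas-phase electronic energy is meant, measured from the first minimum. The answer to the opening question is an 11.2 kcal/mol barrier. The path began from a single starting conformer. Where does the step finish? The step ends 5.6 kcal/mol above its start, leaving 5.6 kcal/mol for the reverse step. The potential approximates ωB97M-V/def2-TZVPD. What comes after the twist-boat? The step ends before the other chair, which was left out.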